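In `O=c1o[cH:1][cH:9][cH:7][cH:2]1.CS[C:5]#[CH:8]>>CS[C:5]1=[CH:8][C@H:2]2C(=O)O[C@@H:1]1[CH:9]=[CH:7]2`, the ring oxygen sits on C1, the lactone carbonyl carbon sits on C2, the methylthio group sits on C5, and C8 bears a hydrogen.

The step drawn here, read from left to right, is a Diels-Alder reaction of a 2-pyrone with an alkyne.

The left side holds two molecules. The first, `O=c1[cH:2][cH:7][cH:9][cH:1]o1`, is a six-membered unsaturated lactone in which the ring oxygen and the carbonyl carbon are directly joined and each of the four other ring carbons bears one hydrogen. The second, `[CH:8]#[C:5]SC`, is a terminal alkyne whose sulfur links the triple bond to a methyl group. The right side holds one molecule, the bicyclic lactone `CS[C:5]1=[CH:8][C@@H:2]2[CH:7]=[CH:9][C@H:1]1OC2=O`. Two bonds form, C2-C8 and C1-C5, and no bond breaks. C2-C7 and C9-C1 each drop to a single bond, and C7-C9 rises to a double bond. C8-C5, a triple bond in the alkyne, is a double bond in the product. C1 and C2 are the bridgehead carbons of the product, each with one hydrogen. Three two-atom bridges link them: C5 and C8, C9 and C7, and the ring oxygen with the carbonyl carbon. C5 is bonded to sulfur, C1 and C8 and carries no hydrogen.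

By reaction energy is meant the difference between the separate, relaxed molecules of the two sides; electronic energies in the gas phase are used throughout; only the level of the energy changes: the geometries are those of B3LYP-D3(BJ)/def2-SVP. This step's reaction energy is -39.1 kcal/mol at B3LYP-D3(BJ)/def2-SVP and -41.0 kcal/mol at ωB97M-V/def2-TZVP, a shift of -1.9 kcal/mol. In this class, with 389 steps counted, shifts run from -3.2 kcal/mol to -1.2 kcal/mol in eight cases of ten, with a median of -2.1 kcal/mol; among those counted, this step lies inside that span. As to a further step of the class, the class's rule gives its reaction energy at ωB97M-V/def2-TZVP as the one at B3LYP-D3(BJ)/def2-SVP less 2.1 kcal/mol, with a margin of 1.1 kcal/mol, as far as that span reaches from the median; what the margin covers is the shift's spread among the counted steps, not the error of either level. On this step: -39.1 kcal/mol less 2.1 kcal/mol gives -41.2 kcal/mol; at ωB97M-V/def2-TZVP the calculation gives -41.0 kcal/mol, a gap of 0.2 kcal/mol, inside the margin.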